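Pair to keep straight, trifluoromethyl member: `FC(F)(F)[C:5]#[N+:8][O-:1].COC[C:7](C)=[S:3]>>COC[C@@:7]1(C)[O:1][N:8]=[C:5](C(F)(F)F)[S:3]1`

Vinyl member: `C=C[C:5]#[N+:8][O-:1].COC[C:7](C)=[S:3]>>C=C[C:5]1=[N:8][O:1][C@:7](C)(COC)[S:3]1`

As drawn, from left to right, either reaction is a 1,3-dipolar cycloaddition of a nitrile oxide to a thiocarbonyl group.

Same in both: the partner `COC[C:7](C)=[S:3]`, a thiocarbonyl compound, with C7 double-bonded to S3 and carrying a methyl group and a methoxymethyl group. The other partner is a nitrile oxide in both, with C5 triple-bonded to a formally positive N8, and N8 bonded to a formally negative O1. Two bonds form: C5-S3 and O1-C7. No bond breaks as drawn. S3-C7 drops to a single bond, and C5-N8 drops to a double bond. The atoms O1, N8, C5, S3 and C7 make up a five-membered ring in the product, where C5 is bonded to S3 and N8, and C7 to O1 and S3. C7 keeps its methyl and methoxymethyl groups and is a stereocentre in each product.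

One change: the group on C5. The trifluoromethyl member has a trifluoromethyl group there, the vinyl member a vinyl group. That group sits directly on a reacting atom, the one that gains the new bond to S3. Its own bonds stay as they are in the drawing. Products: `COC[C@@]1(C)ON=C(C(F)(F)F)S1` for the trifluoromethyl member, `C=CC1=NO[C@](C)(COC)S1` for the vinyl member.

Both levels use one set of geometries, optimised at B3LYP-D3(BJ)/def2-SVP; which barrier is the lower is said only for gaps over 1.0 kcal/mol; a barrier means, for both members, the height above the separated molecules; every barrier below is an electronic energy in the gas phase.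

For the trifluoromethyl member the barrier at M06-2X/def2-TZVP is 6.1 kcal/mol, for the vinyl member it is 5.7 kcal/mol: 0.4 kcal/mol apart, and so too close to call.

At ωB97M-V/def2-TZVP one finds a barrier of 4.7 kcal/mol for the trifluoromethyl member and of 3.3 kcal/mol for the vinyl member; the gap is 1.4 kcal/mol, and the lower barrier is the vinyl member's.

The trifluoromethyl member's barrier moves by -1.4 kcal/mol from M06-2X/def2-TZVP to ωB97M-V/def2-TZVP, the vinyl member's by -2.4 kcal/mol; with its sign, as the vinyl member's barrier less the trifluoromethyl member's, the gap reads -0.4 kcal/mol and then -1.4 kcal/mol: a move of 1.0 kcal/mol.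

For the 50 pairs counted in this class, which 46 reactions make up, 2.2 kcal/mol is the median size of a barrier's move and 0.3 kcal/mol that of a gap's; eight of ten gaps move by 0.7 kcal/mol or less; where the gap is called at M06-2X/def2-TZVP, in 31 pairs, the order holds at ωB97M-V/def2-TZVP in 31, turns in none and is too close to call in none; the count takes in this pair too.

When a further pair of the class is taken up, the gap at ωB97M-V/def2-TZVP is estimated as the gap at M06-2X/def2-TZVP, plus or minus 0.7 kcal/mol in eight cases of ten; a single barrier is another matter: its median move, 2.2 kcal/mol, is at least twice the gap's, 0.3 kcal/mol; these numbers are on the change of level alone, not on how true either level is.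

This pair's gap moves by 1.0 kcal/mol, beyond the allowance of 0.7 kcal/mol; at M06-2X/def2-TZVP the two are too close to call; at ωB97M-V/def2-TZVP the vinyl member has the lower barrier.

How often such an estimate holds was counted on some computed cases of the class; for further cases it may hold less often.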